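Read as drawn, the partners carry few groups, and each one stands on or beside a reacting atom. In `[H]/[N:7]=[N:5]\C` a methyl group sits on N5 and a hydrogen sits on N7, the two atoms joined by the nitrogen-nitrogen double bond. In `C=[C:2](C)[CH:8](C)[NH2:9]` C2 is the internal carbon of a terminal alkene and bears a methyl group. Its neighbour C8 carries a methyl group, a hydrogen and the amino nitrogen N9, and H9 is one of the two hydrogens on N9.

The products as drawn are `[H]/[N:9]=[CH:8]\C` and `C=[C:2](C)[N:5](C)[NH2:7]`. N5 now stands bonded to C2, to its methyl group and to N7, while N7 carries the former H9 and one further hydrogen. C8 keeps its methyl group and its hydrogen, and N9 keeps one hydrogen. Two bonds form, N7-H9 and N5-C2, and two break, H9-N9 and C2-C8. C8-N9 rises to a double bond and N5-N7 drops to a single bond. At the transition state the reacting atoms form a ring of six atoms.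

From the structures one would expect a single cyclic event. The forecaster reasoned that all these changes would happen at once, so that the path should run in one stage with no intermediate. The forecaster argued that cleaving the carbon-carbon bond should be the expensive part. The forecaster judged that this cleavage should fix the height of the barrier. The forecaster thought that the new carbon-nitrogen double bond and the change at the two nitrogens would compensate, so the reaction should come out roughly thermoneutral. On those gains the transition state should sit near the middle of the path. Within the event the hydrogen would be expected to move ahead of everything on its own route, with H9-N9 stretching first and N7-H9 completed a little after.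

Following the reaction along its path takes two conventions. What follows is electronic energy at B3LYP-D3(BJ)/def2-SVP in the gas phase wherever nothing else is named, with each barrier counted from the complex of the two partners. Bond orders are Wiberg bond orders in the IAO basis.

Where on the path does the saddle point lie? The transition state comes at 36% of the stretch of the path in which the bonds change. The blind forecast that the transition state would be central holds: judged by how far the bond changes have come, the transition state is central. The climb to that saddle point comes out as a barrier of 60.8 kcal/mol in electronic energy above the complex of the two partners at B3LYP-D3(BJ)/def2-SVP in the gas phase. Beside it stands a barrier of 74.9 kcal/mol in electronic energy above the complex of the two partners at ωB97M-V/def2-TZVP//B3LYP-D3(BJ)/def2-SVP in the gas phase. On the height of the saddle point, the blind forecast of 37.0 kcal/mol for the barrier in electronic energy above the complex of the two partners at B3LYP-D3(BJ)/def2-SVP in the gas phase was 23.8 kcal/mol too low.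

How do the two bonds at H9 stand to each other along the path? H9-N9 is half changed at 30% of the stretch of the path in which the bonds change; N7-H9 is half changed at 30% of that stretch. At the transition state, H9-N9 and N7-H9 are about equally far along. As for sequence, the blind forecast that H9-N9 would change before N7-H9 along the path does not hold: along the path H9-N9 and N7-H9 change together.

The remaining pair are the bonds between heavy atoms, N5-C2 and C2-C8. N5-C2 is half changed at 40% of the stretch of the path in which the bonds change; C2-C8 is half changed at 39% of that stretch. N5-C2 and C2-C8 are about equally far along at the transition state. Between the two pairs, H9-N9 is further along than N5-C2 at the transition state. The blind forecast that the path would run in one stage holds: along the path the bonds change in one stage.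

Past the saddle point, the place to look is the ring of six atoms, where the four bonds that form or break can be read side by side. 51% into the stretch of the path in which the bonds change, the electronic energy at B3LYP-D3(BJ)/def2-SVP in the gas phase stands at 49.5 kcal/mol above the complex of the two partners; N7-H9 is 1.03 Å long (bond order 0.77), N5-C2 is 1.78 Å long (0.76), H9-N9 is 1.67 Å long (0.14), C2-C8 is 2.08 Å long (0.26).

The same four bonds are worth reading once more at the close of the stretch. 99% into that stretch the energy stands at 6.7 kcal/mol; N7-H9 is 1.02 Å long (bond order 0.83), N5-C2 is 1.44 Å long (1.03), H9-N9 is 1.86 Å long (0.09), C2-C8 is 2.70 Å long (0.03).

The point at 99% of that stretch is not the path's end: its energy stands 15.7 kcal/mol above the minimum at the product end of the path. The calculation gives a reaction energy of -9.0 kcal/mol in electronic energy between the minima at the two ends of the path at B3LYP-D3(BJ)/def2-SVP in the gas phase.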